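The bonds to be made and broken in `COC(OC)[C:3]1=[CH:2][CH2:4]N(C)[CH2:9]1>>COC(OC)[c:3]1[cH:2][cH:4]n(C)[cH:9]1.[H][H]` are H4-H9, which forms, and H4-C4 and C9-H9, which break. As drawn, from left to right, this step is a loss of dihydrogen from a five-membered ring (a 1,4-elimination across the ring). The reactant is a dihydropyrrole: a five-membered ring of four carbons and one nitrogen, with a methyl group on the nitrogen and one ring double bond, C2-C3. C4 and C9 are the two methylene carbons of the ring, and each is bonded to the nitrogen. C4 carries H4 and one other hydrogen, and its other ring neighbour is C2, which bears one hydrogen. C9 carries H9 and one other hydrogen, and its other ring neighbour is C3. C3 bears the dimethoxymethyl group, a carbon with one hydrogen and two methoxy groups. H4 and H9 leave as one molecule of dihydrogen. C2-C3 drops to a single bond, and C4-C2 and C3-C9 each rise to a double bond. The product is a pyrrole with two ring double bonds, in which C4 and C9 each bear one hydrogen. Barriers from the reactant at its lowest located minimum, in electronic energy, in the gas phase, on geometries optimised at B3LYP-D3(BJ)/def2-SVP. 47.5 kcal/mol at M06-2X/def2-TZVP, 46.7 kcal/mol at ωB97M-V/def2-TZVP: this step's barrier moves by -0.8 kcal/mol between the two. The median move among 266 steps of its class computed alike is -1.1 kcal/mol; eight of ten moves range from -1.7 kcal/mol to -0.9 kcal/mol: this step lies over the upper end of that span. The ωB97M-V/def2-TZVP barrier of a next step computed alike is estimated from its M06-2X/def2-TZVP barrier by adding the class's median, and 0.6 kcal/mol is the allowance: of the steps counted, eight of ten or more bear that out. Taken as it is, this step's barrier at M06-2X/def2-TZVP misses the one at ωB97M-V/def2-TZVP by 0.8 kcal/mol; with the median added the sum reads 46.4 kcal/mol and misses by 0.3 kcal/mol: within the allowance; the allowance is the greater distance from the median to an end of the span, so a step past the end nearer the median may still lie within it. This step is one of the 266 steps counted.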